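`CCC[c:5]1[cH:1][cH:12][cH:3][c:10]([O:9][CH2:8][CH:6]=[CH2:11])[cH:2]1`

Note to self on this one. A propyl group sits on ring carbon C5, and the ether oxygen O9 sits on ring carbon C10. Between them lies C2, which carries one hydrogen and is bonded to both. O9 leads on to the allyl chain C8, C6, C11, with a double bond at its far end.

Drawn out with labels: `CCC[c:5]1[cH:1][cH:12][cH:3][c:10]([O:9][CH2:8][CH:6]=[CH2:11])[cH:2]1>>CCC[C:5]1=[CH:1][CH:12]=[CH:3][C:10](=[O:9])[C@@H:2]1[CH2:11][CH:6]=[CH2:8]`.

C2-C11 forms and O9-C8 breaks. C10-O9 rises to a double bond, and C8-C6 rises to a double bond too, while C6-C11 drops to a single bond. C2-C10 and C5-C2 each drop to a single bond. Further round the ring, C1-C5 and C3-C12 each rise to a double bond, and C12-C1 and C3-C10 each drop to a single bond.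

As drawn, from left to right, this step is a Claisen-type [3,3]-sigmatropic rearrangement of an allyl vinyl or allyl aryl ether, sulfide or amine.

From the structures alone, the barrier would come mainly from the stabilisation that the benzene ring gives up on the way to the saddle point. The forecaster reasoned that the weak allylic carbon-oxygen bond and the growing carbonyl would offset part of that cost. The forecaster expected the propyl group to change little. The forecaster argued that the new carbonyl would not quite pay for the lost ring stabilisation, and it expected the product to lie above the ether.

How high is the climb? Unless something else is named, barriers are counted from the reactant at its lowest located minimum and given in electronic energy, in the gas phase, at ωB97M-V/def2-TZVP//B3LYP-D3(BJ)/def2-SVP. The calculation finds a barrier of 39.8 kcal/mol in electronic energy above the reactant at its lowest located minimum at ωB97M-V/def2-TZVP//B3LYP-D3(BJ)/def2-SVP in the gas phase. The blind forecast of 33.0 kcal/mol for the barrier in electronic energy above the reactant at its lowest located minimum at ωB97M-V/def2-TZVP//B3LYP-D3(BJ)/def2-SVP in the gas phase lies 6.8 kcal/mol under the calculated value.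

Now the kinds of energy, for this same saddle point. Zero-point energy is the vibrational energy that a molecule keeps even in its lowest vibrational state. Counting it in leaves a barrier of 38.6 kcal/mol in electronic energy with zero-point energy above the reactant at its lowest located minimum at ωB97M-V/def2-TZVP//B3LYP-D3(BJ)/def2-SVP in the gas phase. Seen from the geometry's own level, going from electronic energy to electronic energy with zero-point energy at B3LYP-D3(BJ)/def2-SVP in the gas phase lowers the barrier, counted from the reactant at its lowest located minimum, by 1.2 kcal/mol. Enthalpy comes next, with a barrier of 38.1 kcal/mol in enthalpy above the reactant at its lowest located minimum at ωB97M-V/def2-TZVP//B3LYP-D3(BJ)/def2-SVP in the gas phase. The matching shift: going from electronic energy to enthalpy at B3LYP-D3(BJ)/def2-SVP in the gas phase lowers the barrier, counted from the reactant at its lowest located minimum, by 1.7 kcal/mol. Free energy brings a barrier of 40.1 kcal/mol in free energy (harmonic, 1 atm) above the reactant at its lowest located minimum at ωB97M-V/def2-TZVP//B3LYP-D3(BJ)/def2-SVP in the gas phase. Again from the geometry's level, going from electronic energy to free energy (harmonic, 1 atm) at B3LYP-D3(BJ)/def2-SVP in the gas phase moves the barrier, counted from the reactant at its lowest located minimum, by 0.3 kcal/mol: the two values count as about the same. Treating the low modes separately brings a barrier of 39.4 kcal/mol in free energy (low modes after Grimme, 1 atm) above the reactant at its lowest located minimum at ωB97M-V/def2-TZVP//B3LYP-D3(BJ)/def2-SVP in the gas phase. Here too, going from electronic energy to free energy (low modes after Grimme, 1 atm) at B3LYP-D3(BJ)/def2-SVP in the gas phase moves the barrier, counted from the reactant at its lowest located minimum, by 0.4 kcal/mol: the two values count as about the same. A change of standard state gives a barrier of 40.1 kcal/mol in free energy (harmonic, 1 M) above the reactant at its lowest located minimum at ωB97M-V/def2-TZVP//B3LYP-D3(BJ)/def2-SVP in the gas phase, and for the low-mode treatment a barrier of 39.4 kcal/mol in free energy (low modes after Grimme, 1 M) above the reactant at its lowest located minimum at ωB97M-V/def2-TZVP//B3LYP-D3(BJ)/def2-SVP in the gas phase.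

Next, the level of theory, geometries unchanged. On the geometries optimised at B3LYP-D3(BJ)/def2-SVP, the saddle point's and those of the minima on both sides, the barrier in electronic energy above the reactant at its lowest located minimum in the gas phase comes to 33.9 kcal/mol at B3LYP-D3(BJ)/def2-SVP, 39.4 kcal/mol at M06-2X/6-311+G(d,p), 41.2 kcal/mol at M06-2X/6-31G(d), 39.7 kcal/mol at ωB97X-D/def2-TZVP and 39.8 kcal/mol at ωB97M-V/def2-TZVP. Shift by shift, set against B3LYP-D3(BJ)/def2-SVP, M06-2X/6-311+G(d,p)//B3LYP-D3(BJ)/def2-SVP raises the barrier, counted from the reactant at its lowest located minimum, by 5.5 kcal/mol; both barriers are in electronic energy in the gas phase. Then, set against B3LYP-D3(BJ)/def2-SVP, M06-2X/6-31G(d)//B3LYP-D3(BJ)/def2-SVP raises the barrier, counted from the reactant at its lowest located minimum, by 7.3 kcal/mol; both barriers are in electronic energy in the gas phase. And the last one: set against B3LYP-D3(BJ)/def2-SVP, ωB97X-D/def2-TZVP//B3LYP-D3(BJ)/def2-SVP raises the barrier, counted from the reactant at its lowest located minimum, by 5.8 kcal/mol; both barriers are in electronic energy in the gas phase.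

Where does the step lead? The path ends with a reaction energy that comes to 9.9 kcal/mol in electronic energy between the minima at the two ends of the path at ωB97M-V/def2-TZVP//B3LYP-D3(BJ)/def2-SVP in the gas phase. The geometry's own level has a reaction energy that comes to 11.4 kcal/mol in electronic energy between the minima at the two ends of the path at B3LYP-D3(BJ)/def2-SVP in the gas phase. The separate minima give a reaction energy that comes to 9.3 kcal/mol in electronic energy between the reactant and the product, each at its lowest located minimum at ωB97M-V/def2-TZVP//B3LYP-D3(BJ)/def2-SVP in the gas phase. On the energy of the whole step, the blind forecast of 4.0 kcal/mol for the reaction energy in electronic energy between the reactant and the product, each at its lowest located minimum at ωB97M-V/def2-TZVP//B3LYP-D3(BJ)/def2-SVP in the gas phase lies 5.3 kcal/mol under the calculated value.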